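`COC(=O)[N:8]=[N+:4]=[N-:6].C[C:1](C)=[CH:3]C(=O)C(F)(F)F`

Five atoms make up the ring in which the bonds change: N8, N4 and N6 of `COC(=O)[N:8]=[N+:4]=[N-:6]`, and C1 and C3 of `C[C:1](C)=[CH:3]C(=O)C(F)(F)F`. N8 carries the ester group, and N6 is the terminal nitrogen. C1 carries two methyl groups, while C3 carries one hydrogen and the trifluoroacetyl group. The two ends of the nitrogen chain have to meet the two carbons of the double bond, and the atoms can pair up in two ways.

One pairing is drawn as `COC(=O)[N:8]=[N+:4]=[N-:6].C[C:1](C)=[CH:3]C(=O)C(F)(F)F>>COC(=O)[N:8]1[N:4]=[N:6][C@@H:3](C(=O)C(F)(F)F)[C:1]1(C)C`. Here N8-C1 forms and N6-C3 forms, leaving the trifluoroacetyl-bearing carbon on the terminal nitrogen. The other pairing is drawn as `COC(=O)[N:8]=[N+:4]=[N-:6].C[C:1](C)=[CH:3]C(=O)C(F)(F)F>>COC(=O)[N:8]1[N:4]=[N:6][C:1](C)(C)[C@H:3]1C(=O)C(F)(F)F`. Here N8-C3 forms and N6-C1 forms, leaving that carbon on the substituted nitrogen. On either path C1-C3 drops to a single bond, and N8-N4 drops to a single bond as well.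

The drawings leave several questions open. How far has each new bond come at each transition state? How high does each transition state stand above the separated molecules? And in what do the two transition states differ?

Any claim about how far a bond has come needs a measure, and it has to be the same measure on both paths: by bond order is meant the Wiberg bond order in the IAO basis, by charge the IAO charge, at B3LYP-D3(BJ)/def2-SVP. Take the path with the trifluoroacetyl-bearing carbon at the terminal nitrogen. In the calculation, N8-C1 has made 38% of its change in bond order at the transition state of the trifluoroacetyl-bearing carbon at terminal nitrogen path, and N6-C3 has made 33% of its change in bond order. Does one of these two bonds stand out at this saddle point? N8-C1 and N6-C3 are about equally far along at the transition state of the trifluoroacetyl-bearing carbon at terminal nitrogen path.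

Now the other pairing, with the two carbons exchanged. On this path, N8-C3 has made 34% of its change in bond order at the transition state of the trifluoroacetyl-bearing carbon at substituted nitrogen path, and N6-C1 has made 44% of its change in bond order. Both optimised structures are s-cis: the oxygen of the carbonyl group on C3 stands on the same side of its bond to C3 as the double bond C1-C3. Where do these two structures stand on the road from the starting molecules to the ring? The transition state is early in both paths.

The heights come next, and they need a common zero and a stated method. Unless something else is named, an energy here is an electronic energy at ωB97M-V/def2-TZVP on geometries from B3LYP-D3(BJ)/def2-SVP in the gas phase and a barrier is counted from the separated molecules. Both paths start from the same pair of molecules, which lets the two barriers be set side by side: from the trifluoroacetyl-bearing carbon at substituted nitrogen path to the trifluoroacetyl-bearing carbon at terminal nitrogen path the barrier in electronic energy above the separated molecules at ωB97M-V/def2-TZVP//B3LYP-D3(BJ)/def2-SVP in the gas phase goes down by 4.2 kcal/mol, from 23.5 kcal/mol to 19.3 kcal/mol. What does that gap say about the two routes? The trifluoroacetyl-bearing carbon at terminal nitrogen path is favoured over the trifluoroacetyl-bearing carbon at substituted nitrogen path, of the paths computed.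

What, then, sets the two transition states apart? The charges are one thing to examine, atom by atom. Begin with N8, the nitrogen with the ester group: the charge on N8 at the transition state of the trifluoroacetyl-bearing carbon at substituted nitrogen path, -0.20 e, and that at the transition state of the trifluoroacetyl-bearing carbon at terminal nitrogen path, -0.21 e, are about the same. Then the terminal nitrogen: the charge on N6 at the transition state of the trifluoroacetyl-bearing carbon at terminal nitrogen path, -0.09 e, is more positive than that at the transition state of the trifluoroacetyl-bearing carbon at substituted nitrogen path, -0.13 e. The carbons of the former double bond remain to be inspected. One transition state shows a charge of 0.16 e on C1 at the transition state of the trifluoroacetyl-bearing carbon at terminal nitrogen path, along with a charge of -0.24 e on C3. The other shows a charge of 0.08 e on C1 at the transition state of the trifluoroacetyl-bearing carbon at substituted nitrogen path, along with a charge of -0.16 e on C3.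

A sceptic also asks about the two ends of the paths, the rings themselves. What separates them in energy? The reaction energy in electronic energy between the separate, relaxed molecules of the two sides at ωB97M-V/def2-TZVP//B3LYP-D3(BJ)/def2-SVP in the gas phase on the trifluoroacetyl-bearing carbon at substituted nitrogen path, -27.1 kcal/mol, is lower than that on the trifluoroacetyl-bearing carbon at terminal nitrogen path, -23.8 kcal/mol.

One check remains: the energies from the calculation that supplied the geometries. The barrier in electronic energy above the separated molecules at B3LYP-D3(BJ)/def2-SVP in the gas phase on the trifluoroacetyl-bearing carbon at substituted nitrogen path, 15.2 kcal/mol, is higher than that on the trifluoroacetyl-bearing carbon at terminal nitrogen path, 11.8 kcal/mol.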